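Start at the far end of this drawing, at the phenyl ring:

`C1=C(c2ccccc2)CC[C@@H]([CH2:1][N:7]2[CH2:3][CH2:4][N:6]([c:5]3ccccn3)[CH2:2][CH2:8]2)C1`

You see that phenyl ring sitting on an alkene carbon of a cyclohexene ring. Walk round the cyclohexene to its stereocentre and step out along the methylene carbon C1. C1 lands on N7, and there the moving part begins. Read it off as C8-C2-N6-C4-C3-N7, with N7 bonded back to C8 to complete the piperazine. Beyond it, N6 carries a pyridine ring through C5, the carbon next to the pyridine nitrogen. What happens to this ring? No bond forms or breaks: this is a piperazine ring passing out of its chair. In the chair, C1 on N7 is axial. Whether this chair is the lower of the two was not computed. The ring sets out as a chair and finishes as a twist-boat. Behind both geometries and energies stands the neural network potential OrbMol v2.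

The forecaster looked at the drawing and judged that this was not the best chair, because the arm on N7 sat axial and suffered gauche contacts with the ring carbons and syn-axial contacts with hydrogens on C2 and C4. Part of that strain, the forecaster reasoned, would be released as the ring left the chair, pushing both barrier and end point below those of a plain saturated ring. Carbon-nitrogen bonds and the absence of axial hydrogens on nitrogen also seemed to make torsional strain a little cheaper than in cyclohexane. The pyridine on N6 was taken to hold that nitrogen almost flat through conjugation, softening the torsions around it and cheapening the flattening needed at the saddle. In the twist-boat the forecaster saw that group staying roughly coplanar and losing little conjugation, with perhaps some shifted eclipsing against its ortho hydrogen. N7 was thought to stay pyramidal while its arm swung to an isoclinal position and eased its contacts, and the phenyl-bearing cyclohexene was cast as a spectator. On those grounds the forecaster settled on a barrier and an end point somewhat under the parent values.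

Now the calculation. The potential mimics ωB97M-V/def2-TZVPD. How does the ring look along the way? At the top of the barrier the ring's puckering amplitude comes to 0.60 Å; it is 0.52 Å in the chair and 0.72 Å in the twist-boat. The angle sum at N6 goes from about 350° in the chair to 359° at the top of the barrier and to about 360° in the twist-boat. N6-C5 turns as well on the way. What does the climb cost? Gas-phase electronic energy is meant, counted from the first minimum, unless noted. The ring meets a 4.9 kcal/mol barrier in electronic energy. A single initial conformer lies behind the barrier. For the barrier in electronic energy the guess stood at 8.5 kcal/mol, 3.6 kcal/mol too high. Add thermal terms and you get a free energy barrier of 5.3 kcal/mol at 298 K (low modes after Grimme). And the end of the step? Counted from the start, the final form is 3.2 kcal/mol higher in electronic energy. For end minus start in electronic energy the guess came to 4.5 kcal/mol, 1.3 kcal/mol too high. In free energy at 298 K the end lies at 3.2 kcal/mol against the start. The twist-boat holds the ring behind a return barrier of 1.7 kcal/mol in electronic energy. The step ends before the opposite chair, which was left out.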